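Reading this like any drawing on the board, I start with what hangs on the atoms that react. In `CC/[CH:5]=[N+:2](/C)[O-:4]`, C5 carries an ethyl group and one hydrogen. Its neighbour N2 carries a methyl group and O4, and the drawing puts a plus charge on N2 and a minus charge on O4. In `CNC(=O)[CH:9]=[CH2:6]`, C9 carries one hydrogen and the methylcarbamoyl group, an amide with a methyl group on its nitrogen. C6 is a plain methylene end with two hydrogens on it.

The drawn product is `CC[C@H:5]1[N:2](C)[O:4][C@@H:9](C(=O)NC)[CH2:6]1`, a five-membered ring with nitrogen and oxygen side by side. As drawn, from left to right, this step is a 1,3-dipolar cycloaddition of a nitrone to an alkene.

Two new bonds form, C5-C6 and O4-C9. C5-N2 drops to a single bond. C6-C9 drops to a single bond. The ethyl group stays on C5, the methylcarbamoyl group stays on C9, and the methyl group stays on N2.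

The drawing stops there. Energies and distances have to come from the calculation. The setting, unless another is named: electronic energy, B3LYP-D3(BJ)/def2-SVP, the gas phase, with a barrier measured from the complex of the two partners. By bond order is meant the Wiberg bond order in the IAO basis. The transition state that the calculation follows is exo, and s-cis at the carbonyl group on C9.

Where on the path does the transition state lie? 50% of the stretch of the path in which the bonds change lies before the transition state. How long are C5-C6 and O4-C9 at that place on the path? 50% into the stretch of the path in which the bonds change, the electronic energy at B3LYP-D3(BJ)/def2-SVP in the gas phase stands at 16.2 kcal/mol above the complex of the two partners; C5-C6 is 2.08 Å long (bond order 0.45), O4-C9 is 2.21 Å long (0.30).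

How high is the barrier? For the climb itself the calculation has a barrier of 16.2 kcal/mol in electronic energy above the complex of the two partners at B3LYP-D3(BJ)/def2-SVP in the gas phase. Beside it stands a barrier of 18.9 kcal/mol in electronic energy above the complex of the two partners at ωB97M-V/def2-TZVP//B3LYP-D3(BJ)/def2-SVP in the gas phase.

How far have the bond changes come at the transition state? Judged by how far the bond changes have come at the transition state, 39% on average (under 40% early, over 60% late), the transition state is early; the per cent of the stretch says where it lies on the way, which is another measure. The path has a single stage.

On the far side of the transition state, the atoms to watch are again C5 and C6, and O4 and C9, the pairs that end up joined in the ring. 98% into the stretch of the path in which the bonds change, the electronic energy at B3LYP-D3(BJ)/def2-SVP in the gas phase stands at 10.2 kcal/mol below the complex of the two partners; C5-C6 is 1.57 Å long (bond order 0.95), O4-C9 is 1.59 Å long (0.85). From the point at 98% of that stretch the energy has 9.6 kcal/mol yet to fall to the minimum at the product end of the path. The calculation gives a -19.8 kcal/mol reaction energy in electronic energy between the minima at the two ends of the path at B3LYP-D3(BJ)/def2-SVP in the gas phase.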